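The bonds at issue change in this step: `[Pd+:5]<-1<-2(<-[CH:1](=[CH2:3]2)C#N)(<-[P:6](C)(C)CC[P:2]1(C)C)[c:4]1cccc2c1NC(=O)[C@@]2(c1c2c(cccc2)[nH]c1)O>>[Pd+:5]<-12(<-[c:4]3(c4c([C@](C(=O)N4)(c4c[nH]c5c4cccc5)O)ccc3)[CH2:3][C@@H:1]2C#N)<-[P:2](C)(CC[P:6]1(C)C)C`. In the drawing C4-C3 forms while Pd5-C3 breaks and Pd5-C4 loosens. The step is the shift of an aryl carbon from cationic palladium to a bound alkene. Around the metal sit the aryl carbon C4, the alkene pair C1 and C3, and the phosphorus atoms P2 and P6. The aryl ring is fused to a five-membered lactam, and the quaternary carbon of that lactam holds a hydroxy group and an indole ring. On the alkene, C1 carries the nitrile and C3 is the terminal methylene. At the start Pd5 bears bis(dimethylphosphino)ethane. The complex carries a single positive charge overall, and no counterion was included. OrbMol v2 (a neural network potential) provided both geometries and energies. At the start C4 stands across Pd5 from P2, at the end C1 from P6; forms with the ligands rearranged were not examined. After the step C3 is a methylene between C1 and the aryl ring, and C1 holds the nitrile and the metal. C4 stays on Pd5 at the end in a looser hold, drawn as an arrow.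

The forecaster had the structures, the type of step, the method and a remark on the start, and no number. The forecaster took the chelating diphosphine as small, electron-rich and rigid, a ligand that kept the metal square planar and made the palladium-aryl bond fairly nucleophilic. It judged that the cationic metal was electrophilic and held the alkene firmly. The barrier was then seen chiefly as the cost of moving the aryl toward C3. It reasoned that the nitrile polarised the alkene, which made the unsubstituted terminus C3 electrophilic and left the metal on C1, where the nitrile stabilised the new metal-carbon bond. The aryl, though ortho-substituted and bulky, was thought able to twist out of the plane and let its pi system assist the migration, which pointed to a modest barrier. The saddle was pictured as early to middle, given the electron-poor alkene, with the ipso carbon still bound to the metal. The product, which swapped a metal-aryl bond and an alkene pi bond for a carbon-carbon sigma bond and a metal-alkyl bond, was judged clearly exothermic, even with a weak arene contact and a strained alkyl bond.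

The calculation gave the following picture. C4-C3 goes from 2.73 Å through 2.08 Å at the transition state to 1.52 Å. On C4-C3 in the transition state the forecaster named 2.02 Å, which is 0.06 Å too short. Before the step Pd5-C4 is 2.06 Å, at the saddle point 2.12 Å. The forecast of 2.14 Å for Pd5-C4 in the transition structure turned out 0.02 Å too long. Pd5-C3 moves from 2.38 Å through 2.34 Å at the transition state to 2.72 Å. Before the step C1-C3 is 1.36 Å, at the transition state 1.42 Å, after the step 1.54 Å. Pd5-C1 is 2.15 Å at the saddle point and 2.09 Å after the step. OrbMol v2 was fitted to ωB97M-V/def2-TZVPD, and a small network trained at that level on similar steps corrected the electronic energies. At the saddle point Pd5-P2 comes to 2.30 Å; it is 2.37 Å before the step and 2.23 Å after the step, and at the saddle point Pd5-P6 is 2.30 Å; it is 2.26 Å before the step and 2.35 Å after the step. Barriers are counted from the starting form, in gas-phase electronic energy. The step requires a climb of 4.1 kcal/mol to the saddle point. One starting conformer lies behind the barrier. The guess for the barrier, 13.0 kcal/mol, proved 8.9 kcal/mol too high. The alkene starts near the plane of the other ligands, so no turn from an upright form is in the barrier. The end lies 25.9 kcal/mol below the start. The guess of -15.0 kcal/mol for the end minus the start turned out 10.9 kcal/mol too high. The same profile gives a barrier of 30.0 kcal/mol for the way back. Just this step of the cycle was computed.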